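To the forecaster the first thing worth a look was the pair of chain ends: a ketene at one end and a terminal alkene carbon at the other. The step as drawn is `COC(=O)[C:9](/[CH:2]=[CH:7]\[CH:4]=[CH2:5])=[C:3]=O>>COC(=O)[C:9]1=[CH:2][CH:7]=[CH:4][CH2:5][C:3]1=O`. As drawn, from left to right, this step is a six-electron ring closure of a dienylketene to a cyclohexa-2,4-dienone. C9 carries the ester group and the ketene, whose central carbon is C3, and from C9 a diene runs through C2, C7 and C4 out to C5. The new bond C3-C5 forms between the two ends of that chain. One bond forms and none breaks. C9-C2 and C7-C4 rise to double bonds, while C3-C9, C2-C7 and C4-C5 drop to single bonds. The drawn product has a six-membered ring, with the ester group on the carbon next to the ketone.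

The forecaster reasoned that the central ketene carbon should be strongly electrophilic. It also reasoned that the end carbon of the diene could approach that centre at little penalty. Electrons were expected to flow from the diene end through the chain toward the ketene oxygen. The forecaster inferred that this smooth flow would leave the forming bond unusually long at the saddle. The ester on C9 was thought to pull some density out of the reacting atoms and to raise the barrier slightly. The barrier should also carry a conformational cost, since an extended diene minimum would first have to fold into a near-planar cis geometry. The forecaster concluded that an intrinsically low ring-closure barrier plus that cost would give a moderate climb. It expected a long forming bond and an early transition state, one resembling the reactant much more than the product.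

Now the height of the climb. Barriers are counted from the reactant at its lowest located minimum; unless something else is named they are given in electronic energy, in the gas phase, at ωB97M-V/def2-TZVP//B3LYP-D3(BJ)/def2-SVP. The calculation gives a barrier in electronic energy above the reactant at its lowest located minimum at ωB97M-V/def2-TZVP//B3LYP-D3(BJ)/def2-SVP in the gas phase that comes to 13.2 kcal/mol. The blind forecast of 14.0 kcal/mol for the barrier in electronic energy above the reactant at its lowest located minimum at ωB97M-V/def2-TZVP//B3LYP-D3(BJ)/def2-SVP in the gas phase came out 0.8 kcal/mol too high, which counts as a hit. Over the whole step the energy balance comes to a -21.9 kcal/mol reaction energy in electronic energy between the separate, relaxed molecules of the two sides at ωB97M-V/def2-TZVP//B3LYP-D3(BJ)/def2-SVP in the gas phase. The path has a single stage.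

Next, the new ring bond. The optimised path has C3-C5 at 1.53 Å at the product end of the path and C3-C5 at 2.18 Å at the transition state. The forecast of 2.25 Å for C3-C5 came out 0.07 Å too long, which counts as a hit.

That leaves the question of how far the bonds have come. By bond order is meant the Wiberg bond order in the IAO basis, by charge the IAO charge, at B3LYP-D3(BJ)/def2-SVP. The computed structure shows C3-C5 with a bond order of 0.30 at the transition state, and C3-C5 has made 30% of its change in bond order. Along the chain stand C9-C2 with a bond order of 1.22, C7-C4 with a bond order of 1.26 and C3-C9 with a bond order of 1.37. Beside them stand C2-C7 with a bond order of 1.59 and C4-C5 with a bond order of 1.59. The blind forecast that the transition state would be early holds: this is an early transition state.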